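`COC(=O)[C@@H]1C[C@@H:7]2[CH:9]=[N:8][C@@:6]1(C)[N:4]=[N:3]2>>COC(=O)[C@@H]1C[CH:7]=[CH:9][N:8]=[C:6]1C.[N:3]#[N:4]`

`CS[C@H]1C[C@H:7]2[CH:9]=[N:8][C@:6]1(C)[N:4]=[N:3]2>>CS[C@H]1C[CH:7]=[CH:9][N:8]=[C:6]1C.[N:3]#[N:4]`

Each of the two reactions drawn here, read from left to right, is a retro-Diels-Alder loss of dinitrogen from the bridged adduct of an azine and an alkene or allene.

The methoxycarbonyl member and the methylthio member share one bicyclic core. Its bridgehead atoms, C6 and C7, are joined by three bridges of two atoms each: N4 and N3 with a double bond between them, N8 and C9 with a double bond between them, and a saturated two-carbon bridge. C6 also bears a methyl group. In both members C6-N4 and N3-C7 break, and no bond forms between atoms that were apart. In the same step C6-N8 rises to a double bond, C7-C9 rises to a double bond, and C9-N8 drops to a single bond, while N4-N3 rises to a triple bond. The one changed group stands on the saturated bridge, on the unlabelled carbon bonded to C6: a methoxycarbonyl group, attached through its carbonyl carbon, in the methoxycarbonyl member, and a methylthio group, attached through sulfur, in the methylthio member. That carbon is next to a reacting atom, C6, and a methylene separates it from C7. Each member yields dinitrogen, from N3 and N4, and a monocyclic six-membered ring with one nitrogen atom that retains the changed group.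

The kind of energy and the medium stay the same throughout: electronic energy, in the gas phase; both members' barriers are counted from the reactant at its lowest located minimum; at 1.0 kcal/mol or less a gap counts as too close to call; the geometries come from B3LYP-D3(BJ)/def2-SVP for both levels. The methoxycarbonyl member comes to a barrier of 7.2 kcal/mol at B3LYP-D3(BJ)/def2-SVP, the methylthio member to one of 6.0 kcal/mol; between the two lies a gap of 1.2 kcal/mol, the methylthio member being the lower. At ωB97M-V/def2-TZVP the calculation gives 10.7 kcal/mol for the methoxycarbonyl member and 9.4 kcal/mol for the methylthio member: the methylthio member has the lower barrier, by 1.3 kcal/mol. The change from B3LYP-D3(BJ)/def2-SVP to ωB97M-V/def2-TZVP moves the methoxycarbonyl member's barrier by +3.5 kcal/mol and the methylthio member's by +3.4 kcal/mol; the gap between the two, counted as the methylthio member's barrier less the methoxycarbonyl member's, changes from -1.2 kcal/mol to -1.3 kcal/mol, by 0.1 kcal/mol. Across 416 counted pairs of 385 reactions in this class, 3.4 kcal/mol is the median size of a barrier's move and 0.2 kcal/mol that of a gap's; eight of ten gaps move by 0.4 kcal/mol or less; taken over the 71 pairs whose gap is called at B3LYP-D3(BJ)/def2-SVP: the same order at ωB97M-V/def2-TZVP in 56, the other order in none, too close to call in 15; this pair is one of those counted. With a further pair of the class in view, carry the gap over from B3LYP-D3(BJ)/def2-SVP to ωB97M-V/def2-TZVP unchanged and allow 0.4 kcal/mol, which covers eight cases of ten; against a gap's 0.2 kcal/mol, a barrier's own median move is 3.4 kcal/mol: twice as much or more; these numbers leave aside how near either level comes to the truth. This pair's own move of the gap, 0.1 kcal/mol, lies within the 0.4 kcal/mol that covers eight cases of ten; and the order stands: the lower barrier is the methylthio member's at B3LYP-D3(BJ)/def2-SVP and at ωB97M-V/def2-TZVP.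

How often such an estimate holds was counted on some computed cases of the class; for further cases it may hold less often.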